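Two bonds have to break in `O=[S@:2]1[CH2:7][C:4](c2c(F)c(F)c(F)c(F)c2F)=[CH:9][CH2:1][O:8]1>>O=[S:2]=[O:8].Fc1c(F)c(F)c([C:4](=[CH2:7])[CH:9]=[CH2:1])c(F)c1F`: C7-S2 and C1-O8. The ring of the reactant holds six atoms, S2, C7, C4, C9, C1 and O8, and C4 bears the pentafluorophenyl group. The drawn products also call for changes in the bonds that stay. C7-C4 rises to a double bond, C9-C1 rises to a double bond, O8-S2 rises to a double bond, and C4-C9 drops to a single bond. At the transition state the reacting atoms form a ring of six atoms, and its shape is exo. The step drawn here, read from left to right, is a retro-hetero-Diels-Alder loss of sulfur dioxide from a sultine to a diene.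

How high is the saddle point of this step? Does its height change with the kind of energy quoted? And from which point on the path is it counted? Throughout, barriers are counted from the reactant at its lowest located minimum; unless something else is named they are given in electronic energy, in the gas phase, at ωB97M-V/def2-TZVP//B3LYP-D3(BJ)/def2-SVP. On that footing, the loss of sulfur dioxide faces a 26.9 kcal/mol barrier in electronic energy above the reactant at its lowest located minimum at ωB97M-V/def2-TZVP//B3LYP-D3(BJ)/def2-SVP in the gas phase.

The saddle point stays the same from here on, and only the quantity quoted changes. Zero-point energy enters next, with a 25.0 kcal/mol barrier in electronic energy with zero-point energy above the reactant at its lowest located minimum at ωB97M-V/def2-TZVP//B3LYP-D3(BJ)/def2-SVP in the gas phase. The enthalpy of activation is the difference in enthalpy between the transition state and the reactant: the electronic energy gap corrected for zero-point energy and for the thermal energy that each of the two holds. The step then shows a 25.2 kcal/mol barrier in enthalpy above the reactant at its lowest located minimum at ωB97M-V/def2-TZVP//B3LYP-D3(BJ)/def2-SVP in the gas phase. Free energy in its harmonic form comes next, as a 24.7 kcal/mol barrier in free energy (harmonic, 1 atm) above the reactant at its lowest located minimum at ωB97M-V/def2-TZVP//B3LYP-D3(BJ)/def2-SVP in the gas phase. The treatment of the low modes is a further choice, and it leads to a 24.8 kcal/mol barrier in free energy (low modes after Grimme, 1 atm) above the reactant at its lowest located minimum at ωB97M-V/def2-TZVP//B3LYP-D3(BJ)/def2-SVP in the gas phase. The standard state is the final choice, and the harmonic treatment then carries a 24.7 kcal/mol barrier in free energy (harmonic, 1 M) above the reactant at its lowest located minimum at ωB97M-V/def2-TZVP//B3LYP-D3(BJ)/def2-SVP in the gas phase. With the low modes treated as before, the same choice brings a 24.8 kcal/mol barrier in free energy (low modes after Grimme, 1 M) above the reactant at its lowest located minimum at ωB97M-V/def2-TZVP//B3LYP-D3(BJ)/def2-SVP in the gas phase.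

Where else can the count start? The path has a minimum of its own at its reactant end, and that start gives a 24.3 kcal/mol barrier in electronic energy above the minimum at the reactant end of the path at ωB97M-V/def2-TZVP//B3LYP-D3(BJ)/def2-SVP in the gas phase.

Where does the step lead once the saddle point is passed? The step shows a reaction energy in electronic energy between the minima at the two ends of the path at B3LYP-D3(BJ)/def2-SVP in the gas phase that comes to 6.6 kcal/mol. The calculation finds a reaction energy in electronic energy between the minima at the two ends of the path at ωB97M-V/def2-TZVP//B3LYP-D3(BJ)/def2-SVP in the gas phase that comes to 4.0 kcal/mol.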